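Which bonds have to be made and broken in `C#[C:4][CH:7](C[C:1](O)=[O:8])[NH2:3]>>[H]/[N:3]=[CH:7]/C[C:1](O)([OH:8])[C:4]#C`, and what do I allow for when I carry its barrier over to a next step of the same class?

Two bonds have to be made, C1-C4 and O8-H3, and two have to be broken, C7-C4 and N3-H3. A carbon-carbon bond forms, a hydrogen-oxygen bond forms, a carbon-carbon bond breaks, a hydrogen-nitrogen bond breaks, a carbon-nitrogen single bond becomes a double bond and a carbon-oxygen double bond becomes a single bond: this step and the other members of its class, steps that start from one molecule, taken from a public data set and computed anew, share this pattern of bonds. The class takes in which changing bonds share an atom and leaves out all else in a structure; in size the members go up to 10 non-hydrogen atoms.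

Start with the reactant, a single open-chain amino acid. C7 carries one hydrogen, the amino nitrogen N3, the ethynyl group through C4, and a methylene group that links it to C1. C1 is the carbon of the carboxylic acid group, with O8 double-bonded to it and a hydroxyl group beside O8. N3 bears two hydrogens, and H3 is one of them. At the saddle point the reacting atoms C1, C4, C7, N3, H3 and O8 form a ring of six atoms. The product is new at two carbons. C7-N3 rises to a double bond, which leaves C7 an imine carbon with its hydrogen and the methylene group, and N3 with one hydrogen. C1-O8 drops to a single bond, and C1 now bears two hydroxyl groups, the ethynyl group and the methylene group.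

Electronic energies in the gas phase, barriers from the minimum at the reactant end of the path; both levels on geometries from B3LYP-D3(BJ)/def2-SVP. From B3LYP/def2-SVP to B3LYP-D3(BJ)/def2-SVP this step's barrier goes from 68.0 kcal/mol to 67.0 kcal/mol: by -1.0 kcal/mol. Eight of ten of the 60 steps of its class computed alike show a move between -2.0 kcal/mol and +0.3 kcal/mol, with a median of -0.8 kcal/mol: this step lies inside that span. The class's median move, -0.8 kcal/mol, is smaller than the allowance, so it is the allowance that counts; for a next step of this class computed alike, add the class's median to its barrier at B3LYP/def2-SVP and allow 1.2 kcal/mol either way for the barrier at B3LYP-D3(BJ)/def2-SVP: in the class itself that held for eight of ten or more of the steps. This step itself: 68.0 kcal/mol at B3LYP/def2-SVP against 67.0 kcal/mol at B3LYP-D3(BJ)/def2-SVP, 1.0 kcal/mol apart; with the median added 67.2 kcal/mol, 0.2 kcal/mol apart: within the allowance. This step belongs to the 60 steps counted.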